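Notes to self on this one step. The forecaster had only the structures, the bonds that change, the level and the medium to go on, and no number from the calculation. Partner A is `[H]/N=[CH:6]/[C:8](=O)O`, which bears C6 and C8, and partner B is `N[CH:7]=[O:2]`, which bears O2 and C7. As drawn, C8 is the carboxyl carbon bonded to the imine carbon C6, and O2 is the carbonyl oxygen on C7, which also bears the amino group. C8-C6 breaks, C8-C7 forms and C6-O2 forms in the same step, while C7-O2 drops to a single bond. The carboxyl group moves from C6 to C7. At the transition state the reacting atoms form a ring of four atoms.

The forecaster pictured the carboxyl group being handed across the carbonyl double bond in an arrangement that orbital symmetry would disfavour. It reasoned that the substituents would do nothing to rescue this. It expected the trigonal carbon C8 to be poorly suited to bridging C6 and C7 at once. The forecaster argued that the main cost would be the loss of a strong carbon-carbon single bond with no compensating conjugation at the transition state. The forecaster inferred a figure for the barrier from these costs. It expected the breaking and the forming bond on C8 to be stretched by like amounts, with the forming one slightly the longer since it would still be developing. The forecaster concluded that the transition state would be central, balanced between reactant and product.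

Now the climb itself. Energies are given in electronic energy at ωB97M-V/def2-TZVP//B3LYP-D3(BJ)/def2-SVP in the gas phase, unless something else is named, and a barrier is counted from the complex of the two partners. On the geometries optimised at B3LYP-D3(BJ)/def2-SVP, the saddle point's and those of the minima on both sides, the barrier in electronic energy above the complex of the two partners in the gas phase comes to 73.9 kcal/mol at B3LYP-D3(BJ)/def2-SVP, 73.5 kcal/mol at M06-2X/def2-TZVP and 74.2 kcal/mol at ωB97M-V/def2-TZVP. The blind forecast of 58.0 kcal/mol for the barrier in electronic energy above the complex of the two partners at ωB97M-V/def2-TZVP//B3LYP-D3(BJ)/def2-SVP in the gas phase came out 16.2 kcal/mol too low. Between the two ends of the path the calculation has a 1.6 kcal/mol reaction energy in electronic energy between the minima at the two ends of the path at ωB97M-V/def2-TZVP//B3LYP-D3(BJ)/def2-SVP in the gas phase.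

Where does the energy of the climb go? Partner A carries the bond that breaks. The electronic distortion energy of partner B at B3LYP-D3(BJ)/def2-SVP in the gas phase, 8.2 kcal/mol, is smaller than that of partner A, 92.1 kcal/mol. Against that stands an electronic interaction energy of -31.7 kcal/mol between the two distorted partners at the transition state at B3LYP-D3(BJ)/def2-SVP in the gas phase.

Next, the frontier orbitals of the two partners. The gap from the HOMO of partner A to the LUMO of partner B at B3LYP-D3(BJ)/def2-SVP, 8.3 eV, is larger than the gap from the HOMO of partner B to the LUMO of partner A at B3LYP-D3(BJ)/def2-SVP, 5.1 eV. The bond orders are of Wiberg's kind, in the IAO basis and the charges are IAO charges, at B3LYP-D3(BJ)/def2-SVP. Partner B has given up 0.36 e of charge at the transition state, and partner A has taken up 0.36 e of charge at the transition state.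

On the oxygen of partner B, the charge runs from -0.48 e on O2 at the reactant end of the path to -0.30 e on O2 at the transition state. The migrating carbon runs from 0.52 e on C8 at the reactant end of the path to 0.27 e on C8 at the transition state.

Now the geometry, starting with the two bonds on C8. The optimised structures set a C8-C7 distance of 2.42 Å against a C8-C7 distance of 1.53 Å at the product end of the path. The blind forecast of 2.12 Å for C8-C7 at the transition state came out 0.30 Å too short. The bond that breaks runs from a C8-C6 distance of 1.51 Å at the reactant end of the path to a C8-C6 distance of 2.03 Å at the transition state. The forecast of 2.05 Å for C8-C6 came out 0.02 Å too long, which counts as a hit. The remaining forming bond shows a C6-O2 distance of 1.49 Å, beside a C6-O2 distance of 1.34 Å at the product end of the path.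

How far has each bond come? Along the path the bonds change in one stage, and along the path C6-O2 changes before C8-C7. The transition state carries C8-C7 with a bond order of 0.15 at the transition state and C6-O2 with a bond order of 0.76. The other two bonds show C8-C6 with a bond order of 0.41 and C7-O2 with a bond order of 1.25. C8-C7 has covered 16% of the way to its product bond order. C6-O2 has covered 70% of the way to its product bond order. C8-C6 has covered 57% of the way to its product bond order. On average the three forming and breaking bonds stand at 47% of their change in bond order, and the calculation adds a synchronicity of 0.67 at the transition state. The blind forecast that the transition state would be central holds: the transition state is central.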